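Which bonds have to be made and broken in the step `CC(C)(C(=O)C(F)(F)F)[C:3]#[CH:9].C[S:8][OH:7]>>CC(C)(C(=O)C(F)(F)F)/[CH:3]=[CH:9]/[S@@:8](C)=[O:7]`, and what stands at the reacting atoms? C3-H7 and C9-S8 have to be made, and O7-H7 has to be broken: H7 passes from O7 to C3. The step drawn here, read from left to right, is a syn addition of a sulfenic acid to an alkyne over five centres, giving the vinyl sulfoxide. On the left stands a terminal alkyne: C9 carries one hydrogen, and C3 is joined to a carbon that bears two methyl groups and a ketone carbonyl, which in turn bears a trifluoromethyl group. The second molecule is methanesulfenic acid, in which S8 carries a methyl group and O7, and O7 carries H7. On the right stands one molecule, the vinyl sulfoxide, which holds every atom of both molecules on the left. C3-C9 is a triple bond on the left and a double bond on the right. In the product C3 carries the former H7 and the carbon with the two methyl groups, and C9 carries its own hydrogen and S8. The double bond is drawn E, with S8 and that dimethyl-bearing carbon on opposite sides. The sulfur-oxygen bond, single in the acid, is drawn double in the product, and S8, bonded to its methyl group, C9 and O7, is a stereocentre drawn in one configuration. Each reaction energy is taken between the separate, relaxed molecules of the two sides; the two levels differ in how the energy is computed, not in the structures: the geometries are those of B3LYP-D3(BJ)/def2-SVP; the comparison is of electronic energies in the gas phase. From B3LYP-D3(BJ)/def2-SVP to ωB97M-V/def2-TZVP this step's reaction energy goes from -27.5 kcal/mol to -32.1 kcal/mol; the shift is -4.6 kcal/mol. Among the 339 steps counted for this class, the median shift is -4.4 kcal/mol and eight of ten fall between -5.1 kcal/mol and -2.8 kcal/mol; among those counted, this step lies inside that span. On a further step of the class, its reaction energy at B3LYP-D3(BJ)/def2-SVP less 4.4 kcal/mol stands for the one at ωB97M-V/def2-TZVP; 1.6 kcal/mol is the margin, that span's farthest reach from its median; that margin is on the change of level alone. Worked on this step, -27.5 kcal/mol less 4.4 kcal/mol makes -31.9 kcal/mol; the value computed at ωB97M-V/def2-TZVP is -32.1 kcal/mol, 0.2 kcal/mol away, inside the margin; without the median shift the two values lie 4.6 kcal/mol apart.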